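On seeing the structures, the forecaster thought of a hydrogen hopping between two neighbours that are already bonded to each other. The starting molecule is `C1N[C@H]1[C@H]1CO1`, a three-membered ring holding nitrogen joined to a three-membered ring holding oxygen. In the labelled drawing, `C1O[C@H]1[C@@H]1[NH:7][CH2:9]1>>C1O[C@H]1[C@@H]1[NH2+:7][CH-:9]1`, H9 sits on the ring carbon C9, and N7 is the ring nitrogen next to it. C9-H9 breaks. N7-H9 forms. No ring bond changes, so both rings stay closed, and the drawn product `[CH-:9]1[NH2+:7][C@H]1[C@H]1CO1` carries a formal positive charge on N7 and a formal negative charge on C9. The reacting atoms H9, C9 and N7 make up a ring of three atoms at the transition state.

What would have to be known to guess the climb? The forecaster reasoned that a hydrogen bridging two directly bonded atoms should be held weakly by both, and that the overlap would be poor at so acute an angle. It reasoned further that separating charge with no surroundings to help should make the product costly. The forecaster judged that the oxygen-bearing ring would do little for the carbanion. From this a costly passage was expected. For the look of the saddle point, the forecaster argued that a product lying high should pull the transition state toward itself, and that C9-H9 would be stretched while N7-H9 would be close to its final length.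

What do the lengths say? The calculation starts from C9-H9 measuring 1.10 Å at the reactant end of the path. At the saddle point it gives 1.17 Å for N7-H9 and 1.39 Å for C9-H9 at the transition state. The finished bond appears as N7-H9 measuring 1.02 Å at the product end of the path.

How is a length turned into a share of bonding? A convention is needed here: charges are IAO charges and bond orders are Wiberg bond orders in the IAO basis, at B3LYP-D3(BJ)/def2-SVP. With that in hand, the calculation gives a bond order of 0.53 for N7-H9 at the transition state and a bond order of 0.37 for C9-H9. As a measure of progress, on average the two forming and breaking bonds stand at 60% of their change in bond order. On the course of the path, along the path the bonds change in one stage.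

Where does the charge go while H9 is in transit? For the carbon the calculation gives a charge of -0.17 e on C9 at the reactant end of the path and then a charge of -0.36 e on C9 at the transition state. For the migrating hydrogen it gives a charge of 0.14 e on H9 at the reactant end of the path and then a charge of 0.27 e on H9 at the transition state. The nitrogen shows a charge of -0.42 e on N7 at the reactant end of the path and a charge of -0.41 e on N7 at the transition state.

Only now does the question of height come up, and it needs a convention of its own: unless something else is named, an energy here is an electronic energy at ωB97M-V/def2-TZVP on geometries from B3LYP-D3(BJ)/def2-SVP in the gas phase, and a barrier is counted from the minimum at the reactant end of the path. The calculation gives a barrier of 67.5 kcal/mol in electronic energy above the minimum at the reactant end of the path at ωB97M-V/def2-TZVP//B3LYP-D3(BJ)/def2-SVP in the gas phase. How does that figure depend on the method chosen? According to the calculation, the same saddle point gives a barrier in electronic energy above the minimum at the reactant end of the path in the gas phase of 68.3 kcal/mol at B3LYP-D3(BJ)/def2-SVP, 69.8 kcal/mol at M06-2X/def2-TZVP and 67.5 kcal/mol at ωB97M-V/def2-TZVP. And where does the product lie? The calculation gives a reaction energy of 51.9 kcal/mol in electronic energy between the minima at the two ends of the path at ωB97M-V/def2-TZVP//B3LYP-D3(BJ)/def2-SVP in the gas phase.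

That leaves the guesses, one at a time. On the height: the blind forecast of 65.0 kcal/mol for the barrier in electronic energy above the minimum at the reactant end of the path at ωB97M-V/def2-TZVP//B3LYP-D3(BJ)/def2-SVP in the gas phase came out 2.5 kcal/mol too low. On the forming bond: the blind forecast of 1.25 Å for N7-H9 at the transition state came out 0.08 Å too long, which counts as a hit. On the breaking bond: the forecast of 1.45 Å for C9-H9 came out 0.06 Å too long, which counts as a hit. On the place of the saddle point along the path: the blind forecast that the transition state would be late does not hold: the transition state is central.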